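`CC(=O)[C:1]#[N+:6][O-:2].CO[C@@H](C)[CH:5]=[O:8]`

Bonds to make, C1-O8 and O2-C5, and none to lose outright, in this step: `CC(=O)[C:1]#[N+:6][O-:2].CO[C@@H](C)[CH:5]=[O:8]>>CO[C@@H](C)[C@H:5]1[O:2][N:6]=[C:1](C(C)=O)[O:8]1`. As drawn, from left to right, this step is a 1,3-dipolar cycloaddition of a nitrile oxide to a carbonyl group.

The nitrile oxide is `CC(=O)[C:1]#[N+:6][O-:2]`: C1 is triple-bonded to N6 and bears an acetyl group, N6 carries the formal plus charge and is joined to O2, and O2 carries the formal minus charge. The other molecule, `CO[C@@H](C)[CH:5]=[O:8]`, is an aldehyde: O8 is double-bonded to C5, and C5 carries one hydrogen and a stereocentre carbon with a methoxy group and a methyl group on it. The right side holds one molecule, `CO[C@@H](C)[C@H:5]1[O:2][N:6]=[C:1](C(C)=O)[O:8]1`, a five-membered ring of two oxygens, one nitrogen and two carbons, with C5, O2, N6, C1 and O8 in that order. C1-O8 forms, joining the nitrile oxide carbon to the carbonyl oxygen. O2-C5 forms, joining the nitrile oxide oxygen to the carbonyl carbon. O8-C5 drops to a single bond. C1-N6 goes from triple to double as drawn, the one double bond of the ring. N6 and O2 are neutral in the product. C1 bears the acetyl group outside the ring. C5 bears hydrogen and the methoxy-bearing carbon, and it is drawn as a stereocentre.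

The two levels differ in how the energy is computed, not in the structures: the geometries are those of B3LYP-D3(BJ)/def2-SVP; reaction energies are differences between the separate, relaxed molecules of the two sides; the comparison is of electronic energies in the gas phase. For this step the calculation gives a reaction energy of -40.9 kcal/mol at M06-2X/def2-TZVP and of -42.4 kcal/mol at ωB97M-V/def2-TZVP; that is a shift of -1.5 kcal/mol. In this class, with 73 steps counted, the median shift is -2.1 kcal/mol and eight of ten fall between -2.7 kcal/mol and -1.2 kcal/mol; this step, one of those counted, lies inside that span. On a further step of the class, the reaction energy at ωB97M-V/def2-TZVP is estimated as the one at M06-2X/def2-TZVP less 2.1 kcal/mol, allowing 0.9 kcal/mol, that span's farthest reach from its median; the margin tells how well the one level can stand in for the other in this class, not how accurate either is. This step by the rule: -40.9 kcal/mol less 2.1 kcal/mol comes to -43.0 kcal/mol, where ωB97M-V/def2-TZVP gives -42.4 kcal/mol; the difference, 0.6 kcal/mol, is inside the margin.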